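At the reactant end of the path stand two separate molecules, the azide `[N-]=[N+]=Nc1ccc([N+](=O)[O-])cc1` and the alkene `O=C1C=CCO1`. With labels on the reacting atoms, the step is drawn as `O=[N+]([O-])c1ccc([N:5]=[N+:3]=[N-:6])cc1.O=C1OC[CH:4]=[CH:9]1>>O=C1OC[C@H:4]2[N:5](c3ccc([N+](=O)[O-])cc3)[N:3]=[N:6][C@@H:9]12`. As drawn, from left to right, this step is a 1,3-dipolar cycloaddition of an azide to an alkene. In the azide a chain of three nitrogen atoms is attached to a benzene ring that also carries a nitro group, para to the chain. N5 is bonded to the ring, N3 stands in the middle with a formal positive charge, and N6 is the terminal atom with a formal negative charge. The five-membered ring of the alkene holds a carbonyl carbon, a ring oxygen, a methylene group and the two alkene carbons. C9 is bonded to the carbonyl carbon and C4 to the methylene group. The drawn product has two five-membered rings that share one carbon-carbon bond. In it N5, still bonded to the benzene ring, is bonded to C4, and N6 is bonded to C9. Two bonds form, N5-C4 and N6-C9. In the same step C4-C9 drops to a single bond, and N5-N3 drops to a single bond. N3 and N6 are joined by a double bond in the drawn product.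

The progress of the two new bonds can be followed through their lengths and bond orders; bond orders are Wiberg bond orders in the IAO basis. For the energies, unless something else is named, an energy here is an electronic energy at B3LYP-D3(BJ)/def2-SVP in the gas phase and a barrier is counted from the complex of the two partners. Attention goes to N5 and C4, and to N6 and C9: 24% of the way along the stretch of the path in which the bonds change, the electronic energy at B3LYP-D3(BJ)/def2-SVP in the gas phase lies 20.4 kcal/mol above the complex of the two partners; N5-C4 measures 2.31 Å (bond order 0.15), N6-C9 measures 2.40 Å (0.13). Where does the transition state lie? The transition state is reached at 47% of the stretch of the path in which the bonds change. The computed profile shows a barrier that comes to 24.7 kcal/mol above the complex of the two partners, in electronic energy at B3LYP-D3(BJ)/def2-SVP in the gas phase. Beside it stands a barrier that comes to 27.8 kcal/mol above the complex of the two partners, in electronic energy at ωB97M-V/def2-TZVP//B3LYP-D3(BJ)/def2-SVP in the gas phase. How far have N5-C4 and N6-C9 come at the transition state? The two forming bonds have made 37% of their change in bond order at the transition state, on average: by that measure (under 40% early, over 60% late) it is early; where it lies on the way, in per cent of the stretch, is another measure. Which of the two has come further? At the transition state, N5-C4 and N6-C9 are about equally far along. And over the whole stretch, do N6-C9 and N5-C4 change together or one after the other? Along the path N6-C9 and N5-C4 change together.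

Attention returns to N5-C4 and N6-C9: 98% of the way along the stretch of the path in which the bonds change, the electronic energy at B3LYP-D3(BJ)/def2-SVP in the gas phase lies 4.1 kcal/mol below the complex of the two partners; N5-C4 measures 1.57 Å (bond order 0.90), N6-C9 measures 1.57 Å (0.92). The path goes on beyond the point at 98% of that stretch: the energy there is still 7.9 kcal/mol above the minimum at the product end of the path. The calculation finds a reaction energy that comes to -12.0 kcal/mol between the minima at the two ends of the path, in electronic energy at B3LYP-D3(BJ)/def2-SVP in the gas phase.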